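Start with the drawn structures. The cyclic partner `O=C1CC[N+:3](=[CH2:4])[N-:2]1` is common to both members. Its N3 carries the methylene end C4, and N2 bears the formal negative charge and sits next to the ring carbonyl. The alkynes are where the members differ: `c1cc([C:6]#[CH:9])ccn1` has the 4-pyridyl group on C6, `N#CC[C:6]#[CH:9]` has the cyanomethyl group on C6, and in both C9 is the terminal carbon with its hydrogen. The reaction as drawn for the 4-pyridyl member is `O=C1CC[N+:3](=[CH2:4])[N-:2]1.c1cc([C:6]#[CH:9])ccn1>>O=C1CC[N:3]2[CH2:4][CH:9]=[C:6](c3ccncc3)[N:2]12`. Two bonds form, C4-C9 and N2-C6. The varied group stands on C6, an atom that gains a bond.

From the structures one would expect the 4-pyridyl alkyne to react through the lower barrier. The forecaster reasoned that conjugation of the ring with the triple bond would lower the alkyne's empty orbital and spread the charge building up on C6 over the ring. The forecaster reasoned that the saturated carbon of the cyanomethyl arm would insulate the triple bond and leave the cyano group only inductive help. The forecaster expected that help to keep the gap between the members from being very large.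

Unless something else is named, an energy here is an electronic energy at ωB97M-V/def2-TZVP on geometries from B3LYP-D3(BJ)/def2-SVP in the gas phase and a barrier is counted from the separated molecules. The blind forecast that the 4-pyridyl member would have the lower barrier does not hold: the barrier in electronic energy above the separated molecules at ωB97M-V/def2-TZVP//B3LYP-D3(BJ)/def2-SVP in the gas phase for the 4-pyridyl member, 8.8 kcal/mol, is higher than that for the cyanomethyl member, 6.0 kcal/mol. On the size of the gap, the blind forecast of 3.5 kcal/mol for the gap by which the 4-pyridyl member would lie below the other, both barriers taken in electronic energy above the separated molecules at ωB97M-V/def2-TZVP//B3LYP-D3(BJ)/def2-SVP in the gas phase, came out 6.3 kcal/mol too large. Going from one member to the other in the calculation, the barrier in electronic energy above the separated molecules at ωB97M-V/def2-TZVP//B3LYP-D3(BJ)/def2-SVP in the gas phase of the 4-pyridyl member lies 2.8 kcal/mol above that of the cyanomethyl member.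

Now the transition state of each member. By bond order is meant the Wiberg bond order in the IAO basis, at B3LYP-D3(BJ)/def2-SVP. The group stands on C6. The bond to ask about now is N2-C6. In the optimised structures, N2-C6 at the transition state of the cyanomethyl member, 2.34 Å, is shorter than that bond at the transition state of the 4-pyridyl member, 2.53 Å, and the share of its change in bond order that N2-C6 has made at the transition state of the cyanomethyl member, 21%, is larger than that at the transition state of the 4-pyridyl member, 15%. The other bond is C4-C9, at the terminal carbon of the alkyne. Here C4-C9 at the transition state of the 4-pyridyl member, 2.11 Å, is shorter than that bond at the transition state of the cyanomethyl member, 2.16 Å, and the share of its change in bond order that C4-C9 has made at the transition state of the cyanomethyl member, 35%, and that at the transition state of the 4-pyridyl member, 37%, are about the same. Inside the 4-pyridyl member, at the transition state of the 4-pyridyl member, N2-C6 is less advanced than C4-C9. On the position along the path, the transition state is early in both members.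

The step ends at `O=C1CCN2CC=C(c3ccncc3)N12` and `N#CCC1=CCN2CCC(=O)N12`. For these two ends, the reaction energy in electronic energy between the separate, relaxed molecules of the two sides at ωB97M-V/def2-TZVP//B3LYP-D3(BJ)/def2-SVP in the gas phase for the cyanomethyl member, -63.2 kcal/mol, is lower than that for the 4-pyridyl member, -58.3 kcal/mol. Back to the barriers once more: the barrier in electronic energy above the separated molecules at B3LYP-D3(BJ)/def2-SVP in the gas phase for the 4-pyridyl member, 2.8 kcal/mol, is higher than that for the cyanomethyl member, 1.2 kcal/mol.

And how does the N2-C6 distance at the transition state go with the barrier?

In this pair the lower barrier in electronic energy above the separated molecules at ωB97M-V/def2-TZVP//B3LYP-D3(BJ)/def2-SVP in the gas phase goes with the shorter N2-C6 distance at the transition state.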